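One bond has to be made in `c1cccc2c1c(C(=O)N(C[CH:7]=[CH2:9])c1[c:3]c(c(cc1OC)OC)Cl)cc(n2)-c1ccccc1>>c1cccc2c1nc(cc2C(=O)N1C[CH:7][CH2:9][c:3]2c(Cl)c(cc(OC)c21)OC)-c1ccccc1`, namely C9-C3, and none has to break. C9-C7, a double bond in the reactant, becomes single in the product. The step is a closure of a six-membered ring by an aryl radical on an allyl group. C3 is the ring carbon drawn with neither hydrogen nor substituent, the radical centre of the reactant. One of its ring neighbours bears the chlorine and the other bears the amide nitrogen, and two methoxy groups sit further round the same benzene ring. That nitrogen carries the allyl group through the methylene next to C7, and also a carbonyl group attached to a phenyl-substituted quinoline. C9 is the terminal carbon of the allyl group and C7 its inner carbon, so a bond from C3 to C9 leaves the unpaired electron on C7, as the product is drawn. Three questions arise. How far apart are C3 and C9 at the saddle point? How much has the allyl double bond stretched there? What does the closure cost in energy, and where does the step finish? The allyl double bond shows C9-C7 at 1.32 Å in the path's first minimum. The two reacting carbons stand apart, with C9-C3 of length 2.40 Å at the saddle point, and the allyl bond shows C9-C7 measuring 1.34 Å at the transition state. The new ring carries C9-C3 measuring 1.51 Å at the end of the path, beside C9-C7 measuring 1.49 Å at the product end. Now the energies. A neural network potential named OrbMol v2 provided both energies and geometries. Throughout, gas-phase electronic energy is meant, counted from the starting minimum. The closure carries a barrier of 2.1 kcal/mol. The calculation places the whole step at a -41.5 kcal/mol reaction energy, between the minima at either end. The path began from one initial conformer. The potential imitates ωB97M-V in def2-TZVPD.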